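The reactant `C[C:4]1=[C:3](c2cccc(Cl)c2)[CH2:7][S:1](=O)(=O)[CH2:9]1` is built on a five-membered ring of S1, C7, C3, C4 and C9. Sulfur is the only heteroatom in that ring. S1 carries two oxygen atoms and is bonded to the methylene carbons C7 and C9, which bear nothing beyond their two hydrogens each. C3 and C4 are joined by the ring's double bond. C3 bears a phenyl ring with a chlorine atom in the meta position, and C4 bears a methyl group. C7 thus stands next to the aryl-bearing carbon, and C9 stands next to the methyl-bearing carbon. The two bonds that break are C7-S1 and C9-S1, which releases `O=S=O` and leaves `[CH2:9]=[C:4](C)[C:3](=[CH2:7])c1cccc(Cl)c1`. Three bonds between carbons change as well: C7-C3 rises to a double bond, C4-C9 rises to a double bond, and C3-C4 drops to a single bond.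

The step drawn here, read from left to right, is a cheletropic loss of sulfur dioxide from a 3-sulfolene to a diene.

The forecaster reasoned that the step would be the reverse of a diene adding to sulfur dioxide. It reasoned that such a pericyclic process would pass through a single transition state with no intermediate, so the path would have one stage. The two breaking bonds would be alike but not identical. The forecaster reasoned that the double bond emerging between C3 and C7 would come into conjugation with the aryl ring. That delocalization should ease the C7 side of the developing diene. The methyl group at C4 should give the C4-C9 side only weak help. From this the forecaster concluded that C7-S1 would change before C9-S1. The transition state should lie roughly midway through the bond changes. At that point the carbon-sulfur bonds should be clearly stretched, and the sulfur dioxide would not yet be free. The forecaster argued that both bonds to sulfur would have to give way before the diene gained its full stabilization. It expected the aryl conjugation to take some of that cost away.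

Now the path can be followed from the reactant end. Unless something else is named, an energy here is an electronic energy at B3LYP-D3(BJ)/def2-SVP in the gas phase, and a barrier is counted from the minimum at the reactant end of the path. The bond orders are of Wiberg's kind, in the IAO basis. What does the molecule look like near the start of the stretch in which the bonds change? The lengths and bond orders to read are those of C7-S1 and C9-S1. 2% into the stretch of the path in which the bonds change, the electronic energy at B3LYP-D3(BJ)/def2-SVP in the gas phase stands at 6.8 kcal/mol above the minimum at the reactant end of the path; C7-S1 is 1.85 Å long (bond order 0.72), C9-S1 is 1.88 Å long (0.70).

Where on the path does the transition state lie? The transition state lies at 52% of the stretch of the path in which the bonds change. The same two bonds can be read at this point. 52% into the stretch of the path in which the bonds change, the electronic energy at B3LYP-D3(BJ)/def2-SVP in the gas phase stands at 20.5 kcal/mol above the minimum at the reactant end of the path; C7-S1 is 2.18 Å long (bond order 0.42), C9-S1 is 2.43 Å long (0.29). The blind forecast that the transition state would be central holds: judged by how far the bond changes have come, the transition state is central. The forecast that the path would run in one stage holds: the path runs in one stage.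

How high does the path stand at the saddle point? In the calculation, the climb amounts to a 20.5 kcal/mol barrier in electronic energy above the minimum at the reactant end of the path at B3LYP-D3(BJ)/def2-SVP in the gas phase. Beside it stands a 35.1 kcal/mol barrier in electronic energy above the minimum at the reactant end of the path at ωB97M-V/def2-TZVP//B3LYP-D3(BJ)/def2-SVP in the gas phase. For the height of the climb, the blind forecast of 33.0 kcal/mol for the barrier in electronic energy above the minimum at the reactant end of the path at B3LYP-D3(BJ)/def2-SVP in the gas phase came out 12.5 kcal/mol too high.

Do the two carbon-sulfur bonds change together or one after the other? C7-S1 is half changed at 53% of the stretch of the path in which the bonds change, and C9-S1 is half changed at 43% of that stretch. On the sequence of the two bonds, the blind forecast that C7-S1 would change before C9-S1 along the path has the numbers leaning against it: they put C9-S1 ahead, though not by enough on every measure for a firm call.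

What remains of the carbon-sulfur bonds toward the end of the stretch in which they change? Once more, C7-S1 and C9-S1 are the bonds to read. 99% into the stretch of the path in which the bonds change, the electronic energy at B3LYP-D3(BJ)/def2-SVP in the gas phase stands at 9.9 kcal/mol above the minimum at the reactant end of the path; C7-S1 is 2.72 Å long (bond order 0.09), C9-S1 is 2.90 Å long (0.05). At 99% of that stretch the path is not yet at its end: the energy there lies 8.8 kcal/mol above the minimum at the product end of the path. The calculation gives a reaction energy of 1.1 kcal/mol in electronic energy between the minima at the two ends of the path at B3LYP-D3(BJ)/def2-SVP in the gas phase. The def2-SVP basis is too small for the bonds of oxidised sulfur. For steps of this kind the more reliable ωB97M-V/def2-TZVP puts the reaction energy about 13 kcal/mol higher than B3LYP-D3(BJ)/def2-SVP does, which would make it about +14 kcal/mol for this step.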